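Which bonds change in the step `C/[C:3](=[CH:4]/[C:7](C(F)(F)F)=[O:5])[O:6][Si:8](C)(C)C>>C[C:3](/[CH:4]=[C:7](/C(F)(F)F)[O:5][Si:8](C)(C)C)=[O:6]`, what does the calculation give for its barrier, and what is to be allowed for on a next step of its class?

O5-Si8 has to be made and O6-Si8 has to be broken. As drawn, from left to right, this step is a 1,5-shift of a silyl group between the two oxygens of a silyl enol ether of a 1,3-dicarbonyl compound.

The reactant `C/[C:3](=[CH:4]/[C:7](=[O:5])C(F)(F)F)[O:6][Si:8](C)(C)C` has its silicon atom, Si8, on O6, and Si8 carries three methyl groups. O6 is joined by a single bond to C3. C3 also bears a methyl group and is joined by a double bond to C4. C4 bears one hydrogen and is joined by a single bond to C7. C7 is a ketone carbon: it bears the trifluoromethyl group and a double bond to O5, and O5 carries no silicon. As drawn, O6 and C7 stand on the same side of the double bond between C3 and C4, and the methyl group on C3 stands opposite C7. The atoms that link the two oxygens run O6, C3, C4, C7, O5, with Si8 at the O6 end. Four bond orders change along this chain: C3-O6 rises to a double bond, C4-C3 drops to a single bond, C7-C4 rises to a double bond, and O5-C7 drops to a single bond. In the product `C[C:3](=[O:6])/[CH:4]=[C:7](\[O:5][Si:8](C)(C)C)C(F)(F)F`, Si8 stands on O5, C3 is a ketone carbon with O6 as its carbonyl oxygen, and the new double bond between C4 and C7 has O5 on the same side as C3.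

Gas phase, electronic energies, barriers from the reactant at its lowest located minimum; the geometries come from B3LYP-D3(BJ)/def2-SVP. At M06-2X/def2-TZVP this step's barrier is 13.5 kcal/mol, at ωB97M-V/def2-TZVP 11.8 kcal/mol: a move by -1.7 kcal/mol. Eight of ten of the 49 steps of its class computed alike show a move between -1.9 kcal/mol and -0.8 kcal/mol, with a median of -1.4 kcal/mol: this step lies inside that span. What to allow for on a next step of this class computed alike: 0.6 kcal/mol around the barrier at M06-2X/def2-TZVP with the class's median added, as in eight of ten or more of these steps. Held against this step: the sum, 12.1 kcal/mol, lies 0.3 kcal/mol from the barrier at ωB97M-V/def2-TZVP, 11.8 kcal/mol: inside the allowance.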